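`C[C:5](N)=[O:7].C=[CH:1][NH:9]N`

On the carbonyl carbon C5 of acetamide, in the step drawn as `C[C:5](N)=[O:7].C=[CH:1][NH:9]N>>C=[CH:1][O:7][C@@:5](C)(N)[NH:9]N`, sit a methyl group and an amino group, and O7 is joined to C5 alone. The second molecule is vinylhydrazine: C1 is the inner carbon of a vinyl group, double-bonded to a methylene end and carrying one hydrogen, and it is joined to N9, which carries one hydrogen and a terminal amino group. A class means here the same pattern of bonds that form, break or change their order, between the same elements; its members are steps of two public data sets, computed anew. No formal charge stands on any drawn structure. Two bonds form, one breaks and a fourth changes its order, and all four lie among the atoms C5, O7, C1 and N9. C5-N9 forms and joins the inner hydrazine nitrogen to the carbonyl carbon. O7-C1 forms and joins the carbonyl oxygen to the vinyl carbon. N9-C1 breaks, so the vinyl group passes from N9 to O7. C5-O7 drops to a single bond. At the saddle point the reacting atoms form a ring of four atoms, with C5, N9, C1 and O7 in that sequence around it. The carbon-carbon double bond, the nitrogen-nitrogen bond, and the methyl and amino groups on C5 stand unchanged on both sides of the drawn step, and no hydrogen changes its place. In the product, `C=[CH:1][O:7][C@@:5](C)(N)[NH:9]N`, C5 is a saturated stereocentre bearing four different groups: methyl, amino, O7 and N9. Both barriers are electronic energies in the gas phase, counted from the separated molecules, on geometries from B3LYP-D3(BJ)/def2-SVP. This step's barrier is 58.1 kcal/mol at M06-2X/def2-TZVP and 56.5 kcal/mol at ωB97M-V/def2-TZVP: it moves by -1.6 kcal/mol. Over 121 steps of the class, computed alike, that change has a median of -1.0 kcal/mol; its middle eight tenths run from -2.4 kcal/mol to -0.1 kcal/mol: this step lies inside that span. The barrier at M06-2X/def2-TZVP with the class's median added came within 1.4 kcal/mol of the barrier at ωB97M-V/def2-TZVP in eight of ten or more of these steps: allow for as much on a next step of the class. This step's own sum, 57.1 kcal/mol, misses its barrier at ωB97M-V/def2-TZVP by 0.6 kcal/mol: within the allowance; taken as it is, the barrier at M06-2X/def2-TZVP misses that at ωB97M-V/def2-TZVP by 1.6 kcal/mol; this step is itself among the 121 steps counted.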